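Here is the problem as it is set. You are given one step, `C=[C:9]([CH3:1])[CH:7](C)[N:2]=O>>C=[C:9]=[CH:7]C.O=[N:2][CH3:1]`, in which `C=[C:9]([CH3:1])[CH:7](C)[N:2]=O` falls apart into `C=[C:9]=[CH:7]C` and `[CH3:1][N:2]=O`. How high is the barrier, and how long are C1-N2, C1-C9 and C7-N2 at the transition state? For the convention, energies are given in electronic energy at B3LYP-D3/TZVP in the gas phase, unless something else is named, and a barrier is counted from the reactant as the data set optimised it on its own. The energies are the RGD1 data set's own, at B3LYP-D3/TZVP; the set assigned the saddle point to this reaction with a trained classifier and reports no path followed from it at a DFT level; bond orders and charges are ours, at B3LYP-D3(BJ)/def2-SVP on the data set's geometries.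

Now the solution, and you begin with the drawings alone. In the reactant the methyl carbon C1 sits on C9, C9 is bonded to C7, and C7 carries the nitroso nitrogen N2. In the products the methyl carbon is bonded to N2, and C9 and C7 are neighbours in an allene. Which bonds have to change? C1-N2 forms. C1-C9 breaks, and C7-N2 breaks. C7-C9 rises to a double bond. What kind of transition state does that give? The four reacting atoms C1, C9, C7 and N2 close a ring of four atoms.

How would you estimate the barrier from this much? The forecaster reasoned that moving a saturated methyl group within a four-membered ring should be costly. It reasoned that the methyl carbon would be only partly bonded on both sides at the saddle point, and that a four-centre arrangement could not keep good overlap for both of its bonds. The forecaster thought that the driving force would offer no great help. It also argued that the neighbouring double bond should ease the loosening of the methyl group (a mistake, since C1-C9 is a vinylic bond and so is strengthened rather than weakened), and that nitrogen should take up a methyl group more readily than carbon would. The forecaster concluded that the barrier should stay under that of a pure carbon alkyl shift.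

What does the calculation give for this case? It gives a 76.0 kcal/mol barrier in electronic energy at B3LYP-D3/TZVP in the gas phase (above the reactant as the data set optimised it on its own). On the height, then: the blind forecast of 55.0 kcal/mol for the barrier in electronic energy at B3LYP-D3/TZVP in the gas phase (above the reactant as the data set optimised it on its own) came out 21.0 kcal/mol too low. For the balance between the two sides the calculation gives a reaction energy of 33.4 kcal/mol in electronic energy at B3LYP-D3/TZVP in the gas phase (between the molecules of the two sides, each as the data set optimised it on its own). For the way back it gives a reverse barrier of 42.6 kcal/mol in electronic energy at B3LYP-D3/TZVP in the gas phase (above the separate products, each as the data set optimised it on its own).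

Now the geometry. Where should the methyl carbon stand? The forecaster pictured the methyl group roughly equally placed between its old and its new partner. From that it guessed a partly made bond to nitrogen, and it expected the bond from C7 to nitrogen to be clearly stretched.

The calculated saddle point shows C1-N2 at 2.01 Å and C1-C9 at 2.24 Å and C7-N2 at 1.79 Å at the transition state. On the forming bond: the forecast of 2.10 Å for C1-N2 came out 0.09 Å too long, which counts as a hit. On the breaking bond to nitrogen: the forecast of 2.02 Å for C7-N2 came out 0.23 Å too long.

How far has each bond come in its bonding? A word on the measure: charges are IAO charges and bond orders are Wiberg bond orders in the IAO basis, at B3LYP-D3(BJ)/def2-SVP on the data set's geometries. On the methyl carbon's two bonds: C1-N2 has made 47% of its change in bond order at the transition state, and C1-C9 has made 66% of its change in bond order. For the third bond, C7-N2 has made 37% of its change in bond order. Setting the two breaking bonds side by side, at the transition state, C1-C9 is further along than C7-N2. The bond between the two allene carbons shows a C7-C9 bond order of 1.24 at the transition state. As for the position of the saddle point, the transition state is central.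

The answer: a barrier of 76.0 kcal/mol in electronic energy at B3LYP-D3/TZVP in the gas phase (above the reactant as the data set optimised it on its own); C1-N2 at 2.01 Å and C1-C9 at 2.24 Å and C7-N2 at 1.79 Å at the transition state.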